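`CCC(=O)[C:1]1=[CH:7][CH2:4][S:5](=O)(=O)[CH2:3][CH:10]=[CH:8]1`

Notes on this one, straight from the drawing. S5 carries two oxygens and sits in a seven-membered ring between two methylene carbons, C3 and C4. C4 is bonded to C7 and C3 to C10, and both of those are alkene carbons: C7 is double-bonded to C1, and C10 to C8. A propanoyl group sits on C1, with its carbonyl carbon bonded directly to that alkene carbon, and C1 and C8 are joined by a single bond. The reaction as drawn: `CCC(=O)[C:1]1=[CH:7][CH2:4][S:5](=O)(=O)[CH2:3][CH:10]=[CH:8]1>>CCC(=O)/[C:1]([CH:7]=[CH2:4])=[CH:8]/[CH:10]=[CH2:3].O=[S:5]=O`. As drawn, from left to right, this step is a cheletropic loss of sulfur dioxide from a 2,7-dihydrothiepine 1,1-dioxide to a hexa-1,3,5-triene whose middle double bond is cis along the chain. C4-S5 and C3-S5 both break in the same step, and S5 leaves with its two oxygens as `O=S=O`. C4-C7, C1-C8 and C10-C3 each rise to a double bond, while C7-C1 and C8-C10 drop to single bonds. In the open chain `[CH2:3]=[CH:10]/[CH:8]=[C:1](\[CH:7]=[CH2:4])C(=O)CC`, C3 and C4 are terminal methylene ends, and C1 bears the propanoyl group on the new C1-C8 double bond. Counted from the reactant at its lowest located minimum: electronic energies, gas phase, geometries from B3LYP-D3(BJ)/def2-SVP throughout. This step's barrier reads 20.7 kcal/mol at B3LYP-D3(BJ)/def2-SVP and 38.0 kcal/mol at ωB97M-V/def2-TZVP, a move by +17.3 kcal/mol. Among the 109 steps of its class computed alike the median move is +16.9 kcal/mol; between +16.1 kcal/mol and +17.3 kcal/mol lie eight of ten: this step lies at the upper edge of that span. Take the barrier at B3LYP-D3(BJ)/def2-SVP of a next step computed alike and add the median of its class; the barrier at ωB97M-V/def2-TZVP should lie within 0.8 kcal/mol of that: the sum lay that near in eight of ten or more of the steps counted. Left as it stands, this step's 20.7 kcal/mol at B3LYP-D3(BJ)/def2-SVP lies 17.3 kcal/mol from its barrier at ωB97M-V/def2-TZVP; with the median added the sum reads 37.6 kcal/mol and misses by 0.4 kcal/mol: within the allowance. This step belongs to the 109 steps counted.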